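`C[N:6]=[C:4]=O.N=[C:7]=[CH2:5]`

Which bonds have to be made and broken between C4, C5, N6 and C7 in `C[N:6]=[C:4]=O.N=[C:7]=[CH2:5]>>[H]/N=[C:7]1\[N:6](C)[C:4](=O)[CH2:5]1`? The steps classed with this one are steps that start from two molecules, taken from a public data set and computed anew; they share one pattern of bonds with it: a carbon-carbon bond forms, a carbon-nitrogen bond forms, a carbon-carbon double bond becomes a single bond and a carbon-nitrogen double bond becomes a single bond. Of a structure only the changing bonds, and which of them have an atom in common, decide on membership; 10 non-hydrogen atoms is the largest member's size. Take the left side one molecule at a time. What is `C[N:6]=[C:4]=O`? It is methyl isocyanate: N6 carries a methyl group and is doubly bonded to C4, and C4 has a second double bond, to oxygen. And what is `[CH2:5]=[C:7]=N`? It is a ketenimine: C5 is a methylene end doubly bonded to C7, and C7 has a second double bond, to a nitrogen that carries one hydrogen. How do the two molecules pair up? The methylene carbon C5 joins the isocyanate carbon C4, and C4-C5 is a new bond. The isocyanate nitrogen N6 joins the central carbon C7, and N6-C7 is a new bond. C5-C7 drops to a single bond. N6-C4 drops to a single bond. At the saddle point the reacting atoms form a ring of four atoms. What is new in the product? It has a ring of four atoms, with a carbonyl group at C4, a methylene group at C5, a methyl-bearing ring nitrogen at N6, and an imine group at C7 whose nitrogen lies outside the ring. Counted from the separated molecules: electronic energies, gas phase, geometries from B3LYP-D3(BJ)/def2-SVP throughout. 28.2 kcal/mol at B3LYP/def2-SVP, 24.1 kcal/mol at B3LYP-D3(BJ)/def2-SVP: this step's barrier moves by -4.1 kcal/mol between the two. Over 85 steps of the class, computed alike, that change has a median of -7.2 kcal/mol; its middle eight tenths run from -8.4 kcal/mol to -5.9 kcal/mol: this step lies over the upper end of that span. For a next step computed alike expect the barrier at B3LYP-D3(BJ)/def2-SVP within 1.3 kcal/mol of its barrier at B3LYP/def2-SVP plus the class's median: of the steps counted, eight of ten or more bear that out. For this step the sum of 28.2 kcal/mol and the median is 21.0 kcal/mol; the barrier at B3LYP-D3(BJ)/def2-SVP is 24.1 kcal/mol, 3.1 kcal/mol away, outside the allowance; without the median the distance is 4.1 kcal/mol. This step is itself among the 85 steps counted.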